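`C=C(C#[C-:8])[N+:9](C)=[CH2:1].[CH4:4]`

Which bonds have to be made and broken among C4, C8, C1 and H4, and what becomes of C1-N9? Read the reaction as drawn: `C=C(C#[C-:8])[N+:9](C)=[CH2:1].[CH4:4]>>C=C(C#[C:8][CH3:4])[N:9](C)[CH3:1]`. In this step, as in every member of its class, a carbon-carbon bond forms, a carbon-hydrogen bond forms, a carbon-hydrogen bond breaks and a carbon-nitrogen double bond becomes a single bond; the members are steps that start from two molecules, all from a public data set and recomputed here. In the steps of one class the same bonds change and the same ones share an atom; the members have at most 10 non-hydrogen atoms. What are the two molecules? One partner is built around N9, which carries a formal positive charge. N9 bears a methyl group, the methylene end C1 through a double bond, and a carbon that holds a terminal methylene by its own double bond. That same carbon holds an alkyne, and the terminal alkyne carbon, C8, carries a formal negative charge and bears no hydrogen. C1 bears two hydrogens. The other partner is methane, in which C4 bears H4 and three other hydrogens. What has to happen between them? C4-H4 breaks. The new bond C1-H4 forms at the methylene end, the new bond C4-C8 forms at the alkyne terminus, and C1-N9 drops to a single bond. What is new in the product? C8 now bears a methyl group, C4 with its three remaining hydrogens. C1 is now a methyl group on N9, and the drawn molecule is neutral, with both formal charges gone. Geometries from B3LYP-D3(BJ)/def2-SVP; on them electronic energies in the gas phase, barriers from the separated molecules. 44.7 kcal/mol at B3LYP/def2-SVP, 40.2 kcal/mol at B3LYP-D3(BJ)/def2-SVP: this step's barrier moves by -4.5 kcal/mol between the two. Of its class 78 steps are computed alike: for them that move has a median of -5.6 kcal/mol, and eight of ten lie between -7.5 kcal/mol and -4.2 kcal/mol: this step lies inside that span. The barrier at B3LYP/def2-SVP with the class's median added came within 1.9 kcal/mol of the barrier at B3LYP-D3(BJ)/def2-SVP in eight of ten or more of these steps: allow for as much on a next step of the class. This step's own barriers, 44.7 kcal/mol at B3LYP/def2-SVP and 40.2 kcal/mol at B3LYP-D3(BJ)/def2-SVP, differ by 4.5 kcal/mol; the class's median added gives a sum of 39.1 kcal/mol, 1.1 kcal/mol away: within the allowance. This step is one of the 78 steps counted.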